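`[CH:9]#[N+:5][O-:7].C[C:6](C)=[CH:3]c1ccccc1>>C[C:6]1(C)[CH:9]=[N:5][O:7][C@H:3]1c1ccccc1`

`[CH:9]#[N+:5][O-:7].C[C:6](C)=[CH:3]C=O>>C[C:6]1(C)[CH:9]=[N:5][O:7][C@H:3]1C=O`

The two reactions drawn here belong to one class: read from left to right, each is a 1,3-dipolar cycloaddition of a nitrile oxide to an alkene.

One change separates the two drawings: C3 carries a phenyl ring in the phenyl member and a formyl group in the formyl member. Everything else is shared. The first partner is the same small molecule in both, the parent nitrile oxide: C9 holds one hydrogen and is triple-bonded to N5, N5 carries the formal plus charge, and O7, bonded to N5, carries the formal minus. In the alkene, C6 and C3 are joined by the double bond; C6 bears two methyl groups, and C3 bears one hydrogen plus the varied group. Two bonds form, C9-C6 and O7-C3. No bond breaks outright: C6-C3 drops to a single bond, and C9-N5 drops to a double bond. Worth noting for later: the varied group stands directly on a reacting atom, C3, the carbon that takes up O7. Each product is a five-membered ring running C6, C9, N5, O7, C3. C6 keeps both methyl groups, and C3 keeps its hydrogen and its phenyl ring or formyl group, drawn as a stereocentre.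

Either member's barrier starts from the separated molecules; the energies at both levels rest on the geometries optimised at B3LYP-D3(BJ)/def2-SVP; which barrier is the lower is said only for gaps over 1.0 kcal/mol; all barriers here are electronic energies in the gas phase.

At B3LYP-D3(BJ)/def2-SVP, the phenyl member has a barrier of 12.9 kcal/mol and the formyl member one of 11.5 kcal/mol; between the two lies a gap of 1.4 kcal/mol, the formyl member being the lower.

At B3LYP-D3(BJ)/def2-TZVP the calculation gives 15.0 kcal/mol for the phenyl member and 13.8 kcal/mol for the formyl member: the formyl member has the lower one, by 1.2 kcal/mol.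

Between B3LYP-D3(BJ)/def2-SVP and B3LYP-D3(BJ)/def2-TZVP the two barriers move by +2.1 kcal/mol (the phenyl member) and +2.3 kcal/mol (the formyl member); with its sign, as the formyl member's barrier less the phenyl member's, the gap reads -1.4 kcal/mol and then -1.2 kcal/mol: a move of 0.2 kcal/mol.

Across 781 counted pairs of 884 reactions in this class, a gap moves by 0.3 kcal/mol in the median where a barrier moves by 2.8 kcal/mol (sizes alone), and by 0.7 kcal/mol or less in eight pairs of ten; the order that is called at B3LYP-D3(BJ)/def2-SVP, in 445 pairs, stands at B3LYP-D3(BJ)/def2-TZVP in 378, is turned round in none and is too close to call in 67; the count holds this pair too.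

Turning to a further pair of the class, the estimate of the gap at B3LYP-D3(BJ)/def2-TZVP is the gap at B3LYP-D3(BJ)/def2-SVP, to within 0.7 kcal/mol in eight cases of ten; a barrier by itself moves by 2.8 kcal/mol in the median, at least twice as far as a gap (0.3 kcal/mol); how true either level is lies outside these numbers.

This pair's own move of the gap, 0.2 kcal/mol, lies within the 0.7 kcal/mol of eight in ten; the pair's order holds: the formyl member has the lower barrier at B3LYP-D3(BJ)/def2-SVP and at B3LYP-D3(BJ)/def2-TZVP.

How often such an estimate holds was counted on some computed cases of the class; for further cases it may hold less often.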